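The groups on and next to the reacting atoms can be read off the drawing: `CC[C:2](=[O:3])/[C:6](c1ccncc1)=[C:1](/C)[O:5][SiH3:7]>>CC/[C:2]([O:3][SiH3:7])=[C:6](\c1ccncc1)[C:1](C)=[O:5]`. As drawn, from left to right, this step is a 1,5-shift of a silyl group between the two oxygens of a silyl enol ether of a 1,3-dicarbonyl compound.

On the left, C1 carries a methyl group and O5, and O5 carries the silyl group, a silicon, Si7, with three hydrogens on it. C2 carries an ethyl group and is the carbonyl carbon of a ketone, with O3 as its oxygen. Between these two carbons stands C6, joined to C1 by a double bond and to C2 by a single bond. C6 also bears a six-membered pyridine ring, attached through the ring carbon opposite the ring nitrogen. No atom on either side of the arrow has a formal charge. Counted along the chain, O5, C1, C6, C2 and O3 make five atoms, with O5 and O3 at its ends.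

Between the two drawings, O5-Si7 breaks and O3-Si7 forms: Si7 passes from O5 to O3. C2-C6 rises to a double bond, and O3-C2 drops to a single bond. C6-C1 drops to a single bond, and C1-O5 rises to a double bond. The molecule on the right is again a silyl enol ether, with the silyl group now on the oxygen of the carbon that bears the ethyl group. C1, with its methyl group, is now the ketone carbon, and the pyridine ring on C6 stands on the new carbon-carbon double bond.

Barriers are told in electronic energy, at B3LYP-D3(BJ)/def2-SVP; the zero of every barrier is the reactant at its lowest located minimum; nothing was optimised in a solvent model: the gas-phase geometries are kept, and the energy in such a model is computed on them as they are. For this step a barrier of 3.6 kcal/mol in a conductor-like polarizable continuum model of acetonitrile stands beside one of 3.4 kcal/mol in the SMD (solvation model based on density) continuum model of acetonitrile; that makes a shift of -0.2 kcal/mol. Taking the 171 counted steps of the class together, the shift of the barrier has -0.2 kcal/mol as its median and -0.3 kcal/mol to -0.2 kcal/mol as the span of eight in ten; this step belongs to those counted and lies at the upper edge of that span. With a further step of the class in view, take 0.2 kcal/mol off its barrier in the conductor-like model of acetonitrile to estimate the one in the SMD model of acetonitrile; the margin on that is 0.1 kcal/mol, the span's greatest distance from the median; the margin is on the shift alone, not on how true either model is. Put to this step, the rule gives 3.6 kcal/mol less 0.2 kcal/mol, or 3.4 kcal/mol: to the tenth the barrier computed in the SMD model of acetonitrile; with nothing taken off the gap would be 0.2 kcal/mol.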